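Do the two new carbon-carbon bonds of this step stand at equal length at the saddle point?

The reactants and the product are these: `COc1cc(cc(OC)c1OC)/[CH:1]=[CH:3]/C(=O)Oc1ccc(cc1)C(C)=O.[CH:2]1[CH:9]=[CH:7]C[CH:8]=1>>O(c1c(OC)c(cc(c1)[C@H:1]1[C@@H:3]([C@H:7]2C[C@@H:8]1[CH:2]=[CH:9]2)C(Oc1ccc(cc1)C(C)=O)=O)OC)C`. This is a Diels-Alder reaction.

What has to change across the arrow? Two bonds form, C1-C8 and C3-C7. In the reactants, C1 and C3 are the two carbons of the substrate's alkene, and C8, C2, C9 and C7 are the four unsaturated carbons of the cyclopentadiene, whose ring methylene links C7 to C8. The drawing shows nothing cut outright. C1-C3 drops to a single bond, as do C8-C2 and C9-C7, and C2-C9 becomes double.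

What sits on the reacting atoms? C1 carries a phenyl ring with three methoxy groups. C3 carries the ester group, whose single-bonded oxygen holds a second phenyl ring with an acetyl group opposite that oxygen. C7 and C8 each carry a hydrogen and the ring methylene. The two alkene carbons therefore differ, while C7 and C8 are alike as drawn. Does the difference show up in the two new bonds? And which partner hands charge to the other? OrbMol v2 (a neural network potential) supplied both energies and geometries. The potential mimics ωB97M-V/def2-TZVPD. A small network taught on related steps at the potential's target DFT level corrected geometries and energies alike.

Take the new bonds. C3-C7 in the transition structure, 2.27 Å, is longer than C1-C8, 2.11 Å. For scale, the two new bonds appear as C1-C8 measuring 1.57 Å at the product end of the path and C3-C7 measuring 1.57 Å in the path's last minimum.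

How much bonding do the lengths at the transition state carry? Here the charges and the Wiberg bond orders stem from GFN2-xTB. The two new bonds show C1-C8 with a bond order of 0.38 at the transition state and C3-C7 with a bond order of 0.28. The alkene link has C1-C3 with a bond order of 1.40. Around the cyclopentadiene, the same picture has C8-C2 with a bond order of 1.43, C2-C9 with a bond order of 1.41 and C9-C7 with a bond order of 1.47.

Which partner gives electrons? The cyclopentadiene has given up electron density at the transition state, and the substrate has taken up electron density at the transition state.

How high is the step, and where does it come out? Gas-phase electronic energy is meant, measured from the partners' complex. The computation yields a barrier that comes to 19.2 kcal/mol for this saddle point. Computed for the whole step, there stands a reaction energy that comes to -18.5 kcal/mol between the minima at either end. Just one starting conformer and arrangement of the partners was followed. The carbonyl group on the alkene lies under the diene (endo), and the other approach is not told here.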